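Look at the reactant side of `[H]/[N:8]=[C:7]([C:9](N)=O)/[CH:2]=[CH:3]\N>>N[C:9](=O)[CH:3](N)[CH:2]=[C:7]=[NH:8]` as it is drawn. You see a chain: an imine N8 doubly bonded to C7, then C2, then a double bond to C3, which carries an amino group. C7 also holds a primary amide group through its carbonyl carbon C9. On the product side that amide group stands on C3. The bond C9-C7 breaks and the bond C9-C3 forms. At the transition state C9, C7, C2 and C3 make a ring of four atoms, and N8 stays outside that ring.

Reactant end of the path, transition state, product end: in that order, the labelled atoms' IAO charges, at B3LYP-D3(BJ)/def2-SVP, in e: C9 0.41, 0.25, 0.41; C7 0.11, 0.17, 0.19; C2 -0.28, -0.31, -0.30; C3 0.02, 0.07, -0.03; N8 -0.46, -0.47, -0.38.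

Which atom of the chain travels in this step? It is C9, the carbonyl carbon of the amide group, bonded to its oxygen and its amino nitrogen throughout. In the calculation, C9 is more negative at the transition state than at either end of the path: by 0.16 e than at the reactant end, by 0.16 e than at the product end. You can read from the drawing that C9 is an end of both C9-C7 and C9-C3.

In the order reactant end of the path, transition state, product end, the bonds that change have these Wiberg orders (IAO basis, at B3LYP-D3(BJ)/def2-SVP): C9-C3 0.00, 0.24, 0.91; C9-C7 0.94, 0.36, 0.00; C7-C2 1.15, 1.60, 1.78; C7-N8 1.77, 1.83, 2.09; C2-C3 1.60, 1.11, 0.98.

The two bonds at C9 lie across the ring from the C2 corner, one to C7 and one to C3. At the amide carbon C9, the synchronicity at the transition state is 0.60: it is counted only over the bonds that form or break (C9-C3 and C9-C7), not over those that only change their order, and 1 would mean that all of them have gone through the same share of their change in bond order. What does the motion across the saddle point look like at C9? From the frequency analysis you learn that the transition state has a single imaginary frequency of 659i cm-1; of the stretching of the two forming and breaking bonds in that mode C9-C7 makes up the largest share, 58%. C9 is an end of the bond C9-C7 named there, and its partner C7 is the carbon that bears the imine nitrogen N8. For the transfer of the amide group from C7 to C3 the calculation gives a barrier in electronic energy above the minimum at the reactant end of the path at ωB97M-V/def2-TZVP//B3LYP-D3(BJ)/def2-SVP in the gas phase that comes to 82.5 kcal/mol.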